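Drawn in full, the step is `C[N-:6][N+:7]#[C:8]C(F)(F)F.c1coc(C[C:2]#[CH:5])n1>>C[n:6]1[n:7][c:8](C(F)(F)F)[c:2](Cc2ncco2)[cH:5]1`. Start with the three-atom partner `C[N-:6][N+:7]#[C:8]C(F)(F)F`: a methyl group sits on the anionic N6, the cationic N7 stands in the middle, and a trifluoromethyl group sits on C8. The other partner, `c1coc(C[C:2]#[CH:5])n1`, holds the triple bond C2-C5. Its end carbon C5 bears a hydrogen, and C2 bears a methylene group that links the alkyne to an oxazole ring. As drawn, from left to right, this step is a 1,3-dipolar cycloaddition of a nitrile imine to an alkyne. Two bonds form, C8-C2 and N6-C5, and the product `C[n:6]1[cH:5][c:2](Cc2ncco2)[c:8](C(F)(F)F)[n:7]1` holds them in a ring of five atoms. The trifluoromethyl group and the methylene group stand on neighbouring ring carbons, C8 and C2, and C5 keeps its hydrogen.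

From the structures one would expect a very reactive three-atom partner with little to lose in distortion. The forecaster reasoned that the trifluoromethyl group made C8 electrophilic and that this should pair well with a plain alkyne. The forecaster thought the oxazole ring a spectator. The forecaster judged C5 the more natural site for C8, and it reasoned that the path as drawn put the alkyne substituent next to the trifluoromethyl group. This path would therefore sit above the best alternative. The forecaster reasoned that a charge-separated partner of high energy and an alkyne would become an aromatic ring with two strong new bonds, and it expected that change to dominate the reaction energy.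

How high, then, is the climb to the saddle point? Unless the sentence names something else, read every energy as electronic energy at ωB97M-V/def2-TZVP on geometries from B3LYP-D3(BJ)/def2-SVP in the gas phase and every barrier as measured from the separated molecules. The calculation gives a barrier of 8.4 kcal/mol above the separated molecules, in electronic energy at ωB97M-V/def2-TZVP//B3LYP-D3(BJ)/def2-SVP in the gas phase. The blind forecast of 12.0 kcal/mol for the barrier in electronic energy above the separated molecules at ωB97M-V/def2-TZVP//B3LYP-D3(BJ)/def2-SVP in the gas phase came out 3.6 kcal/mol too high.

That count starts from the separated molecules. The two partners also form a complex at the reactant end of the path. The same saddle point presents a barrier of 12.2 kcal/mol above the complex of the two partners, in electronic energy at ωB97M-V/def2-TZVP//B3LYP-D3(BJ)/def2-SVP in the gas phase. Counted from the complex of the two partners the barrier in electronic energy at B3LYP-D3(BJ)/def2-SVP in the gas phase is 6.1 kcal/mol higher than counted from the separated molecules. One caution: in a basis of this size each partner borrows the other's basis functions once the two are close, which lowers the complex and the transition state by a few kcal/mol against the separated molecules (basis-set superposition).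

The choice of method is the other thing varied here. Level after level on the same structures (the saddle point and the minima on both sides, from B3LYP-D3(BJ)/def2-SVP), the barrier in electronic energy above the separated molecules in the gas phase reads 3.5 kcal/mol at B3LYP-D3(BJ)/def2-SVP, 6.2 kcal/mol at M06-2X/6-31G(d), 6.6 kcal/mol at PBE0-D3(BJ)/def2-TZVP, 10.0 kcal/mol at ωB97X-D/def2-TZVP and 8.4 kcal/mol at ωB97M-V/def2-TZVP. Set against the starting level, from B3LYP-D3(BJ)/def2-SVP to M06-2X/6-31G(d)//B3LYP-D3(BJ)/def2-SVP the barrier, counted from the separated molecules, rises by 2.7 kcal/mol; both barriers are in electronic energy in the gas phase. In the same comparison, from B3LYP-D3(BJ)/def2-SVP to PBE0-D3(BJ)/def2-TZVP//B3LYP-D3(BJ)/def2-SVP the barrier, counted from the separated molecules, rises by 3.1 kcal/mol; both barriers are in electronic energy in the gas phase. The third such comparison is that from B3LYP-D3(BJ)/def2-SVP to ωB97X-D/def2-TZVP//B3LYP-D3(BJ)/def2-SVP the barrier, counted from the separated molecules, rises by 6.5 kcal/mol; both barriers are in electronic energy in the gas phase.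

The step leads to the ring. The path ends with a reaction energy that comes to -114.6 kcal/mol between the minima at the two ends of the path, in electronic energy at ωB97M-V/def2-TZVP//B3LYP-D3(BJ)/def2-SVP in the gas phase. The geometry's own level has a reaction energy that comes to -111.8 kcal/mol between the minima at the two ends of the path, in electronic energy at B3LYP-D3(BJ)/def2-SVP in the gas phase. The separated species give a reaction energy that comes to -118.4 kcal/mol between the separate, relaxed molecules of the two sides, in electronic energy at ωB97M-V/def2-TZVP//B3LYP-D3(BJ)/def2-SVP in the gas phase. The blind forecast of -80.0 kcal/mol for the reaction energy in electronic energy between the separate, relaxed molecules of the two sides at ωB97M-V/def2-TZVP//B3LYP-D3(BJ)/def2-SVP in the gas phase came out 38.4 kcal/mol too high.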